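`CCO/[CH:2]=[CH:9]\[CH2:8][O:7][CH:1]=[CH2:6]`

Six atoms carry every change of this step: C2, C9, C8, O7, C1 and C6, which at the saddle point form a ring of six atoms in a boat shape. In the reactant `CCO/[CH:2]=[CH:9]\[CH2:8][O:7][CH:1]=[CH2:6]` they stand as an open chain. C6 and C1 make up the vinyl group on O7, C8 is the methylene group that joins O7 to C9, and C2 is the alkene carbon that bears the ethoxy group. The two chain ends, C6 and C2, are unbonded in this structure. The product `CCO[C@@H:2]([CH2:6][CH:1]=[O:7])[CH:9]=[CH2:8]` shows what becomes of each link. C6-C2 forms and O7-C8 breaks. C1-O7 rises to a double bond, that of the aldehyde, and C8-C9 rises to a double bond, that of the new vinyl group. C6-C1 drops to a single bond, and C9-C2 drops to a single bond. C2 ends as a stereocentre that holds the ethoxy group, the vinyl group and the chain to the aldehyde.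

The saddle point and the minima on both sides of it were optimised at B3LYP-D3(BJ)/def2-SVP in the gas phase; each other level is a single point on those geometries. How high is the barrier at each level, and by how much does each level differ from the geometry's own? As to the convention, barriers are counted from the reactant at its lowest located minimum; unless something else is named they are given in electronic energy, in the gas phase, at B3LYP-D3(BJ)/def2-SVP. For this rearrangement, the barrier in electronic energy above the reactant at its lowest located minimum in the gas phase, always with the saddle point and the minima on both sides as optimised at B3LYP-D3(BJ)/def2-SVP, comes to 31.6 kcal/mol at B3LYP-D3(BJ)/def2-SVP, 29.1 kcal/mol at B3LYP-D3(BJ)/def2-TZVP, 39.0 kcal/mol at M06-2X/def2-TZVP and 36.0 kcal/mol at ωB97X-D/6-311+G(d,p).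

The energy of the whole step is the next question. At the geometry's own level the calculation finds a reaction energy in electronic energy between the separate, relaxed molecules of the two sides at B3LYP-D3(BJ)/def2-SVP in the gas phase that comes to -11.8 kcal/mol. With the same geometries there follows a reaction energy in electronic energy between the separate, relaxed molecules of the two sides at B3LYP-D3(BJ)/def2-TZVP//B3LYP-D3(BJ)/def2-SVP in the gas phase that comes to -12.9 kcal/mol. The third level gives a reaction energy in electronic energy between the separate, relaxed molecules of the two sides at M06-2X/def2-TZVP//B3LYP-D3(BJ)/def2-SVP in the gas phase that comes to -11.6 kcal/mol. The fourth yields a reaction energy in electronic energy between the separate, relaxed molecules of the two sides at ωB97X-D/6-311+G(d,p)//B3LYP-D3(BJ)/def2-SVP in the gas phase that comes to -15.9 kcal/mol.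

The shifts of the barrier against the geometry's own level come in the same order of levels. In electronic energy in the gas phase, the change from B3LYP-D3(BJ)/def2-SVP to B3LYP-D3(BJ)/def2-TZVP//B3LYP-D3(BJ)/def2-SVP lowers the barrier, counted from the reactant at its lowest located minimum, by 2.5 kcal/mol. In electronic energy in the gas phase, the change from B3LYP-D3(BJ)/def2-SVP to M06-2X/def2-TZVP//B3LYP-D3(BJ)/def2-SVP raises the barrier, counted from the reactant at its lowest located minimum, by 7.4 kcal/mol. In electronic energy in the gas phase, the change from B3LYP-D3(BJ)/def2-SVP to ωB97X-D/6-311+G(d,p)//B3LYP-D3(BJ)/def2-SVP raises the barrier, counted from the reactant at its lowest located minimum, by 4.4 kcal/mol.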